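`C[c:1]1[cH:10]cn[nH:3]1` is where the first reaction starts, and `c1n[cH:9][c:11]([CH3:12])[o:5]1` is where the second reaction starts.

Take nothing on trust and read the first drawing atom by atom. It is a ring of five atoms, three carbons and two nitrogens that stand next to each other. C1 carries a methyl group and is bonded in the ring to C10 on one side and to N3 on the other. C10 carries the hydrogen H10. N3 carries a hydrogen of its own, and the other nitrogen carries none. The remaining ring carbon, unlabelled, has one hydrogen. Count the bonds to hydrogen off the drawing: three in the methyl group, one on C10, one on the unlabelled carbon, one on N3, six in all.

The product is `C[C@H:1]1[C+:10]=C[N-][NH:3]1`. One atom has changed its partner, and it is H10. C1-H10 forms. C10-H10 breaks. The hydrogen goes from one ring carbon to the ring carbon next to it. C1, C10 and H10 make the ring of three at the saddle point, and N3 lies outside it. C1-C10 drops to a single bond. In the product C1 has four single bonds, to the methyl group, to the former H10, to C10 and to N3, and it is a stereocentre as drawn. The methyl group stands on C1 at both ends, and the hydrogen on N3 stays on N3. C10 has no hydrogen at the end; it is drawn with a positive charge and with a double bond to the unlabelled carbon. The nitrogen that bore no hydrogen is drawn with a negative charge. The ring still has five atoms.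

Now the second drawing. The ring again has five atoms, here three carbons, one nitrogen and one oxygen. C11 carries the methyl carbon C12 and is bonded in the ring to O5 and to C9. C9 carries one hydrogen and is bonded on its other side to the nitrogen. The unlabelled carbon between the nitrogen and O5 has one hydrogen. The bonds to hydrogen are three on C12, one on C9 and one on the unlabelled carbon, five in all.

The product is `C1=N[C@@H:9]([CH3:12])[C-:11]=[O+:5]1`. Here the methyl group migrates as one piece of four atoms. C12-C9 forms. C12-C11 breaks. Every hydrogen stays on the atom that bore it at the start. C9, C11 and C12 make the ring of three at the saddle point, with O5 outside it. C11-C9 drops to a single bond. C11-O5 rises to a double bond. C9 ends with four single bonds, to C12, to its hydrogen, to C11 and to the nitrogen, and is a stereocentre as drawn. C11 ends with no substituent and is drawn with a negative charge, while O5 is drawn with a positive charge.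

The drawings show where the two are alike. Each starts from a methyl-bearing ring of five atoms with two heteroatoms. In each, a group on one ring carbon shifts to the neighbouring ring carbon. Each product keeps the ring, has a four-bonded carbon where the group lands, and is drawn with one positive and one negative charge. The drawings also show where they part. The heteroatoms are two adjacent nitrogens in the first reaction, and a nitrogen and an oxygen with a carbon between them in the second reaction. The migrating group is a hydrogen in one and a methyl group in the other. The methyl-bearing carbon receives the group in the first reaction and gives it up in the second reaction. The vacated carbon is drawn positive in the first reaction and negative in the second reaction. Going by the bonds named above, in the first reaction a hydrogen is among the atoms whose bonds form or break, in the second reaction none is; both start from one molecule and end as one.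

Each barrier is counted from the minimum at the reactant end of the path; all stand at ωB97M-V/def2-TZVP on geometries from B3LYP-D3(BJ)/def2-SVP in the gas phase. Temperature 298.15 K; zero-point and thermal terms from a frequency calculation at B3LYP-D3(BJ)/def2-SVP. The hydrogen shift is told first, the methyl shift right behind it. From electronic energy to free energy, the first reaction's barrier in kcal/mol reads 79.9 (electronic energy), 76.9 (zero-point energy added), 76.7 (enthalpy), 77.3 (free energy, harmonic, 1 atm), 77.1 (free energy, low modes after Grimme, 1 M). From electronic energy to free energy, the second reaction's barrier in kcal/mol reads 79.5 (electronic energy), 77.6 (zero-point energy added), 77.4 (enthalpy), 78.0 (free energy, harmonic, 1 atm), 77.9 (free energy, low modes after Grimme, 1 M). A move of the standard state from 1 atm to 1 M changes neither free-energy barrier: one species goes in and one saddle point comes out in each reaction. The low modes' treatment after Grimme moves the first reaction's barrier by about -0.2 and the second's by about 0.0 kcal/mol in the last step, apart from the standard state.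

With a hydrogen shift on one hand and a methyl shift on the other, the two barriers lie within 1.0 kcal/mol of each other at both ends of the series, in electronic energy and in free energy (low modes after Grimme, 1 M). H10 travels from C10 to C1, and among the 830 reactions from one molecule, where a hydrogen goes from carbon to carbon, the zero-point step has a median of -3.7 and its first and last tenth at -5.2 and -2.7 kcal/mol: the first reaction's, -3.0 kcal/mol, lies between these two tenths. For the methyl shift from C11 to C9, -1.9 kcal/mol is the second reaction's zero-point step; the 665 reactions from one molecule with no hydrogen among the atoms whose bonds form or break, whose changing bonds close a ring of three, have a median of -1.8, with the first tenth at -2.6 and the last at -1.0 kcal/mol: it lies between the two tenths. Side by side, adding zero-point energy moves the first reaction's barrier by -3.0 and the second reaction's by -1.9 kcal/mol: the first reaction's step is the lower by 1.1 kcal/mol. Recall the counts taken off the drawings, six bonds to hydrogen and five: above 2,500 cm-1 the first reaction has six modes in the reactant and five at the saddle point, the second five and five; in both the first count equals the number of bonds to hydrogen atoms. C10-H10 breaks in the hydrogen shift, and the modes above 2,500 cm-1 move the first reaction's barrier by -4.6 and the second's by +0.2 kcal/mol: the first reaction's part is the lower by 4.8 kcal/mol; all other modes together move the first's by +1.6 and the second's by -2.1 kcal/mol. Checked against other pairs, as in 79 of 100 pairs of this kind, the reaction with a hydrogen among the atoms whose bonds form or break has the lower zero-point step. The modes above 2,500 cm-1 are the stretches of the bonds to hydrogen; in the first reaction the hydrogen whose bond breaks has no such stretch at the saddle point, and that stretch's zero-point energy comes off the barrier.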